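How high is the barrier of this rearrangement, and what does "the barrier" mean when several numbers can be quoted for it?

Let us start from the drawing: `COc1ccc([C:5](=[CH2:1])[CH2:9][O:3][C:7](C)=[S:6])cc1>>COc1ccc([C:5]([CH2:1][S:6][C:7](C)=[O:3])=[CH2:9])cc1`. On the left, C5 carries a benzene ring with a methoxy group opposite the point of attachment, a double bond to C1 and a single bond to C9. C9 bears O3, and O3 is joined to C7, which carries a methyl group and a double bond to S6. So S6 and C1 are the two ends of a six-atom chain. Reading across to the right, S6-C1 forms and O3-C9 breaks. C7-O3 rises to a double bond and S6-C7 drops to a single bond. C9-C5 rises to a double bond and C5-C1 drops to a single bond. As drawn, from left to right, this step is a concerted [3,3] rearrangement of an O-allylic thiono compound to the S-allylic thiolo compound. At the saddle point the reacting atoms form a ring of six atoms, in a chair shape.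

What would one expect from the structures alone? The forecaster reasoned that a weak carbon-sulfur pi bond would give way to a strong carbonyl. It thought the two single bonds exchanged would roughly cancel, which is probably mistaken, as a carbon-oxygen single bond is usually markedly stronger than a carbon-sulfur one. The forecaster expected the alkene to stay conjugated to the ring on both sides, since the aryl group would remain on C5. A clearly downhill reaction was therefore expected. For the climb, the forecaster reasoned that the aryl group would stabilise a dipolar transition state, but this is probably mistaken, since the group sits on C5, the middle carbon of the allyl unit, and positive charge in such a unit lies mainly on the end carbons. On the forecaster's premise, the methoxy group should add a little further stabilisation.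

Numbers need a convention. Unless something else is named, an energy here is an electronic energy at ωB97M-V/def2-TZVP on geometries from B3LYP-D3(BJ)/def2-SVP in the gas phase, and a barrier is counted from the reactant at its lowest located minimum. The calculation puts this step at a barrier of 32.8 kcal/mol in electronic energy above the reactant at its lowest located minimum at ωB97M-V/def2-TZVP//B3LYP-D3(BJ)/def2-SVP in the gas phase. The blind forecast of 25.0 kcal/mol for the barrier in electronic energy above the reactant at its lowest located minimum at ωB97M-V/def2-TZVP//B3LYP-D3(BJ)/def2-SVP in the gas phase lies 7.8 kcal/mol under the calculated value.

The path also has a starting point of its own, and from it comes a barrier of 32.8 kcal/mol in electronic energy above the minimum at the reactant end of the path at ωB97M-V/def2-TZVP//B3LYP-D3(BJ)/def2-SVP in the gas phase.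

Now the level of theory. On the geometries optimised at B3LYP-D3(BJ)/def2-SVP, the saddle point's and those of the minima on both sides, the barrier in electronic energy above the reactant at its lowest located minimum in the gas phase comes to 29.2 kcal/mol at B3LYP-D3(BJ)/def2-SVP, 28.0 kcal/mol at B3LYP-D3(BJ)/6-31G(d), 32.9 kcal/mol at M06-2X/6-311+G(d,p), 34.8 kcal/mol at M06-2X/6-31G(d) and 32.8 kcal/mol at ωB97M-V/def2-TZVP. Take the geometry's own level as the reference: going from B3LYP-D3(BJ)/def2-SVP to B3LYP-D3(BJ)/6-31G(d)//B3LYP-D3(BJ)/def2-SVP, in electronic energy in the gas phase, lowers the barrier, counted from the reactant at its lowest located minimum, by 1.2 kcal/mol. The other functional has two entries, and here going from B3LYP-D3(BJ)/def2-SVP to M06-2X/6-311+G(d,p)//B3LYP-D3(BJ)/def2-SVP, in electronic energy in the gas phase, raises the barrier, counted from the reactant at its lowest located minimum, by 3.7 kcal/mol, and going from B3LYP-D3(BJ)/def2-SVP to M06-2X/6-31G(d)//B3LYP-D3(BJ)/def2-SVP, in electronic energy in the gas phase, raises the barrier, counted from the reactant at its lowest located minimum, by 5.6 kcal/mol.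

Last comes the medium. For the first solvent, going from the gas phase to a conductor-like polarizable continuum model of acetonitrile at B3LYP-D3(BJ)/def2-SVP, in electronic energy, lowers the barrier, counted from the reactant at its lowest located minimum, by 2.8 kcal/mol, and going from the gas phase to the SMD (solvation model based on density) continuum model of acetonitrile at B3LYP-D3(BJ)/def2-SVP, in electronic energy, lowers the barrier, counted from the reactant at its lowest located minimum, by 2.7 kcal/mol. For the second solvent, going from the gas phase to a conductor-like polarizable continuum model of toluene at B3LYP-D3(BJ)/def2-SVP, in electronic energy, lowers the barrier, counted from the reactant at its lowest located minimum, by 1.5 kcal/mol, and going from the gas phase to the SMD (solvation model based on density) continuum model of toluene at B3LYP-D3(BJ)/def2-SVP, in electronic energy, lowers the barrier, counted from the reactant at its lowest located minimum, by 1.1 kcal/mol.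

That leaves where the step leads. The path closes with a reaction energy of -13.5 kcal/mol in electronic energy between the minima at the two ends of the path at ωB97M-V/def2-TZVP//B3LYP-D3(BJ)/def2-SVP in the gas phase. The geometry's own level has a reaction energy of -11.7 kcal/mol in electronic energy between the minima at the two ends of the path at B3LYP-D3(BJ)/def2-SVP in the gas phase. Beside these stands a reaction energy of -14.6 kcal/mol in electronic energy between the separate, relaxed molecules of the two sides at ωB97M-V/def2-TZVP//B3LYP-D3(BJ)/def2-SVP in the gas phase. The blind forecast of -17.0 kcal/mol for the reaction energy in electronic energy between the separate, relaxed molecules of the two sides at ωB97M-V/def2-TZVP//B3LYP-D3(BJ)/def2-SVP in the gas phase lies 2.4 kcal/mol under the calculated value.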